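What has to be made and what has to be broken in `CO/[CH:6]=[CH:2]/[CH:7]=[CH:4]/C.CC(=O)[C:9]#[CH:8]>>CO[C@H:6]1[CH:2]=[CH:7][C@@H:4](C)[CH:8]=[C:9]1C(C)=O`? Two bonds form, C4-C8 and C6-C9, and the drawing marks none that breaks outright. Bond orders have to change as well: C2-C6 drops to a single bond, C4-C7 drops to a single bond, C7-C2 rises to a double bond, and C8-C9 drops to a double bond. Which atoms meet? Read off the drawing, C6 with its methoxy group is joined to C9 with its acetyl group, and C4 with its methyl group is joined to C8, which bears a hydrogen. As drawn, from left to right, this step is a Diels-Alder reaction with an alkyne as the dienophile. Turning an acyl group about its bond to the alkyne carbon can give more than one saddle point, and only one of them is given here, so its barrier is not shown to be the lowest; in a check of twelve reactions of ester and ketone alkynes (b3lyp-d3bj with def2-svp, three starts each, one group turned) two or three were found, the next about as high as the lowest on ten.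

A sceptic next asks where any energy comes from. The saddle point, at which the reacting atoms form a ring of six atoms, and the minima on both sides were optimised at B3LYP-D3(BJ)/def2-SVP. Every other level named below is a single point on those geometries. Energies are given in electronic energy at B3LYP-D3(BJ)/def2-SVP in the gas phase and a barrier is counted from the separated molecules, unless something else is named.

What has to be known now? How high is the saddle point at the level of the optimisation? What do the single points make of it? And how large is each difference between those numbers?

The optimisation level itself yields a barrier of 7.9 kcal/mol at B3LYP-D3(BJ)/def2-SVP in the gas phase, in electronic energy, above the separated molecules. What does a single point on those geometries return? One such calculation brings a barrier of 9.3 kcal/mol at PBE0-D3(BJ)/def2-TZVP//B3LYP-D3(BJ)/def2-SVP in the gas phase, in electronic energy, above the separated molecules. A second brings a barrier of 15.7 kcal/mol at ωB97M-V/def2-TZVP//B3LYP-D3(BJ)/def2-SVP in the gas phase, in electronic energy, above the separated molecules. The third comes to a barrier of 13.4 kcal/mol at M06-2X/6-311+G(d,p)//B3LYP-D3(BJ)/def2-SVP in the gas phase, in electronic energy, above the separated molecules. The fourth comes to a barrier of 14.7 kcal/mol at ωB97X-D/6-311+G(d,p)//B3LYP-D3(BJ)/def2-SVP in the gas phase, in electronic energy, above the separated molecules.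

The barrier is one end of the question, and the two sides of the reaction are the other. What separates the relaxed molecules on the left from the relaxed product on the right? The optimisation level assigns a -63.0 kcal/mol reaction energy at B3LYP-D3(BJ)/def2-SVP in the gas phase, in electronic energy, between the separate, relaxed molecules of the two sides. Taken in the same order, the single points start with a -64.9 kcal/mol reaction energy at PBE0-D3(BJ)/def2-TZVP//B3LYP-D3(BJ)/def2-SVP in the gas phase, in electronic energy, between the separate, relaxed molecules of the two sides. Next stands a -61.8 kcal/mol reaction energy at ωB97M-V/def2-TZVP//B3LYP-D3(BJ)/def2-SVP in the gas phase, in electronic energy, between the separate, relaxed molecules of the two sides. The third entry is a -60.9 kcal/mol reaction energy at M06-2X/6-311+G(d,p)//B3LYP-D3(BJ)/def2-SVP in the gas phase, in electronic energy, between the separate, relaxed molecules of the two sides. The fourth is a -63.0 kcal/mol reaction energy at ωB97X-D/6-311+G(d,p)//B3LYP-D3(BJ)/def2-SVP in the gas phase, in electronic energy, between the separate, relaxed molecules of the two sides.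

Back to the saddle point, with one question left: how large is each difference in the barrier, and in which direction does it run, once the level of the optimisation serves as the yardstick? For the level taken at the start of the single points, with B3LYP-D3(BJ)/def2-SVP as the reference, PBE0-D3(BJ)/def2-TZVP//B3LYP-D3(BJ)/def2-SVP gives a barrier, counted from the separated molecules, that is 1.4 kcal/mol higher, in electronic energy in the gas phase. Next in the order, with B3LYP-D3(BJ)/def2-SVP as the reference, ωB97M-V/def2-TZVP//B3LYP-D3(BJ)/def2-SVP gives a barrier, counted from the separated molecules, that is 7.8 kcal/mol higher, in electronic energy in the gas phase. The third comparison is this: with B3LYP-D3(BJ)/def2-SVP as the reference, M06-2X/6-311+G(d,p)//B3LYP-D3(BJ)/def2-SVP gives a barrier, counted from the separated molecules, that is 5.5 kcal/mol higher, in electronic energy in the gas phase. For the fourth and last of the single points, with B3LYP-D3(BJ)/def2-SVP as the reference, ωB97X-D/6-311+G(d,p)//B3LYP-D3(BJ)/def2-SVP gives a barrier, counted from the separated molecules, that is 6.8 kcal/mol higher, in electronic energy in the gas phase.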